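In `CC(C)(C)[C:3]1=[C:10](F)[C:4](=[O:6])[C:8](=[O:7])[O:5]1>>CC(C)(C)[C:3]([C:10](F)=[C:4]=[O:6])=[O:5].[C-:8]#[O+:7]` a tert-butyl group sits on C3 and a fluorine on C10, and these two carbons are the ends of the one carbon-carbon double bond drawn in the ring. As drawn, from left to right, this step is a loss of carbon monoxide from a furan-2,3-dione to an alpha-oxoketene.

The reactant `CC(C)(C)[C:3]1=[C:10](F)[C:4](=[O:6])[C:8](=[O:7])[O:5]1` is a five-membered ring of four carbons and one oxygen. Read round it, the ring atoms are O5, C3, C10, C4 and C8, and C8 closes back onto O5. C4 and C8 are neighbours, and each bears a carbonyl oxygen outside the ring: O6 on C4, O7 on C8. C8 stands between C4 and the ring oxygen O5, with O7 as its third partner. Neither C3 nor C10 bears a hydrogen, and the tert-butyl group and the fluorine are their only substituents outside the ring.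

Two bonds break, both at C8: O5-C8 breaks and C8-C4 breaks. That opens the ring and frees C8 and O7 as carbon monoxide, `[C-:8]#[O+:7]`, drawn with a negative charge on C8 and a positive charge on O7. C8-O7 rises to a triple bond. In the remaining fragment, O5-C3 rises to a double bond, C10-C3 drops to a single bond and C4-C10 rises to a double bond. C4-O6 is drawn double on both sides. What is new in `CC(C)(C)[C:3](=[O:5])[C:10](F)=[C:4]=[O:6]` is an open chain: a ketone carbonyl at C3 next to the tert-butyl group, and a ketene unit at C10 and C4, with the fluorine on C10.

Both barriers count from the reactant at its lowest located minimum, at B3LYP-D3(BJ)/def2-SVP in the gas phase, with geometries and harmonic frequencies of that level; in this class one molecule passes through the saddle point. Added here is the change in zero-point energy, the energy that a molecule's vibrations keep even at absolute zero. In electronic energy 32.9 kcal/mol, with zero-point energy 29.8 kcal/mol: this reaction's correction comes to -3.1 kcal/mol. Four in five of 313 counted reactions of the class show a correction from -3.0 kcal/mol to -2.5 kcal/mol, median -2.8 kcal/mol. Taking 2.8 kcal/mol off the electronic barrier of each of these reactions gave the one with zero-point energy to within 0.3 kcal/mol in at least four cases in five: the margin to keep. Here: 32.9 kcal/mol less 2.8 kcal/mol leaves 30.1 kcal/mol, against 29.8 kcal/mol computed: 0.3 kcal/mol apart, inside the margin.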